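The groups at the reacting atoms can be read from the reaction as drawn: `CC(=O)[N-:4][N+:8](C)=[CH2:2].CO[C:6](C)=[CH2:9]>>CO[C@:6]1(C)[N:4](C(C)=O)[N:8](C)[CH2:2][CH2:9]1`.

The step drawn here, read from left to right, is a 1,3-dipolar cycloaddition of an azomethine imine to an alkene.

In the azomethine imine, the chain of reacting atoms runs C2, N8, N4. C2 is a methylene end, doubly bonded to N8. N8 bears a methyl group and the formal positive charge, while N4 bears an acetyl group and the formal negative charge. The alkene has two unlike ends: C9 is a methylene end, and C6 carries a methoxy group and a methyl group. Two bonds form: C2-C9 joins the two methylene ends, and N4-C6 joins the acylated nitrogen to the carbon bearing the methoxy group. C2-N8 drops to a single bond, and C9-C6 drops to a single bond. In the product, N4, N8, C2, C9 and C6 make up a five-membered ring with two adjacent nitrogens, and the molecule carries no formal charge. C6 is drawn there as a stereocentre, its four neighbours being the methoxy oxygen, the methyl carbon, N4 and C9.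

Every barrier here is an electronic energy at B3LYP-D3(BJ)/def2-SVP; the structures are the gas-phase ones throughout, and a solvent model is laid on them in single-point calculations; every barrier is taken from the separated molecules. This step's numbers are for its endo transition state. Endo and exo go by the alkene's methyl group here, and not by its ether group.

The barrier of this step is 5.9 kcal/mol in the gas phase, 7.0 kcal/mol in a conductor-like polarizable continuum model of acetonitrile: a change of +1.1 kcal/mol.

Among the steps counted for the class, 221 in all, this change of medium moves the barrier by +3.0 kcal/mol in the median; +1.4 kcal/mol to +5.1 kcal/mol covers eight of ten steps; this step is one of the counted; it lies below that span.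

Turning to a further step of this class, to get the barrier in the conductor-like model of acetonitrile, add 3.0 kcal/mol to the one in the gas phase, the margin being 2.1 kcal/mol, the farthest that the span runs from its median; no error of a continuum model is in that margin, only the spread of the shift; with 2.1 kcal/mol of margin on 3.0 kcal/mol, eight cases of ten share the sign of the shift, while its size runs from +1.4 kcal/mol to +5.1 kcal/mol.

On the present step 5.9 kcal/mol plus 3.0 kcal/mol comes out at 8.9 kcal/mol; in the conductor-like model of acetonitrile the calculation finds 7.0 kcal/mol; the two lie 1.9 kcal/mol apart, inside the margin; without the 3.0 kcal/mol of the rule the gap is 1.1 kcal/mol, the smaller of the two: here the 3.0 kcal/mol takes the estimate further off; the margin goes by the span's longer side, so a step past the end that lies nearer the median may still be inside it.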